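`CC(C)(C)[N:2]=[N+:4]=[N-:8].C[C:7]#[C:5]Br>>CC(C)(C)[n:2]1[n:4][n:8][c:7](C)[c:5]1Br`

`FC(F)(F)c1cccc([N:2]=[N+:4]=[N-:8])c1.C[C:7]#[C:5]Br>>C[c:7]1[n:8][n:4][n:2](-c2cccc(C(F)(F)F)c2)[c:5]1Br`

As drawn, from left to right, either reaction is a 1,3-dipolar cycloaddition of an azide to an alkyne.

Same in both reactions: the alkyne partner and the three-nitrogen chain of the azide. The alkyne is a three-carbon molecule with a methyl group on C7, a bromine on C5, and the triple bond between C5 and C7. The azide chain runs N2, N4, N8, drawn with two double bonds, a formal plus charge on the central N4 and a formal minus charge on the terminal N8. N2 is the end that carries the substituent.

In the tert-butyl member and the 3-(trifluoromethyl)phenyl member alike, two bonds form as drawn: N2-C5 forms and N8-C7 forms. Worth keeping straight: N2 pairs with the bromine-bearing carbon, N8 with the methyl-bearing one. No bond breaks in the drawing: N2 stays on N4, N4 on N8, C5 on C7.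

The one change is the group on N2. In the tert-butyl member it is a carbon with three methyl groups, bonded directly to N2. In the 3-(trifluoromethyl)phenyl member it is a benzene ring bonded to N2 through one ring carbon, with a trifluoromethyl group meta to that carbon. Either way the varied group stands directly on an atom that gains a bond; the trifluoromethyl group itself stands out on the ring, away from the reacting atoms.

The products are triazoles: a five-membered ring running N2, N4, N8, C7, C5 and back to N2, with the methyl group on C7, the bromine on C5 and the varied group on N2.

No lower barrier is named where the two lie within 1.0 kcal/mol; the geometries come from the gas phase for both media; the numbers compared are electronic energies at B3LYP-D3(BJ)/def2-SVP; both members' barriers are counted from the separated molecules.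

The tert-butyl member's barrier stands at 16.3 kcal/mol and the 3-(trifluoromethyl)phenyl member's at 15.3 kcal/mol in the gas phase; with 1.0 kcal/mol between the two, the barriers are too close to call.

The tert-butyl member comes to a barrier of 18.4 kcal/mol in a conductor-like polarizable continuum model of acetonitrile, the 3-(trifluoromethyl)phenyl member to one of 17.3 kcal/mol; between the two lies a gap of 1.1 kcal/mol, the 3-(trifluoromethyl)phenyl member being the lower.

From the gas phase to the conductor-like model of acetonitrile the tert-butyl member's barrier moves by +2.1 kcal/mol and the 3-(trifluoromethyl)phenyl member's by +2.0 kcal/mol; the 3-(trifluoromethyl)phenyl member's barrier less the tert-butyl member's makes a gap of -1.0 kcal/mol before the change and of -1.1 kcal/mol after, a move of 0.1 kcal/mol.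

For the 510 pairs counted in this class, which 385 reactions make up, the same change of medium moves a barrier by 1.9 kcal/mol in the median and a pair's gap by 0.3 kcal/mol, sizes without sign; eight of ten gaps move by 0.9 kcal/mol or less; 267 of the pairs have a gap that is called in the gas phase: in the conductor-like model of acetonitrile the order is kept in 222 of these, turned round in none and too close to call in 45; the count takes in this pair too.

Should a further pair of this class come up, carry the gap over from the gas phase to the conductor-like model of acetonitrile unchanged and allow 0.9 kcal/mol, which covers eight cases of ten; a barrier by itself moves by 1.9 kcal/mol in the median, at least twice as far as a gap (0.3 kcal/mol); none of these numbers says how accurate the continuum model is.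

With 0.1 kcal/mol, the move of this pair's gap lies within the allowance of 0.9 kcal/mol; and an order that cannot be called in the gas phase is called in the conductor-like model of acetonitrile: the lower barrier is the 3-(trifluoromethyl)phenyl member's.

How often such an estimate holds was counted on some computed cases of the class; for further cases it may hold less often.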